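`CCO[C:3]1=[CH:5][CH2:7][S:2][CH:1]=[CH:8]1`

Which bonds change when this ethoxy-bearing ring opens, and what can its barrier tell me about a next step of the same class?

S2-C7 is the one bond to break in `CCO[C:3]1=[CH:5][CH2:7][S:2][CH:1]=[CH:8]1>>CCO/[C:3]([CH:5]=[CH2:7])=[CH:8]/[CH:1]=[S:2]`, and none has to be made. As drawn, from left to right, this step is a six-electron ring opening of a 2H-thiopyran, in which the bond from sulfur to the saturated ring carbon breaks, to an open-chain thiocarbonyl compound with a cis middle double bond. The reactant is a six-membered ring running S2, C1, C8, C3, C5, C7. An ethoxy group sits on C3; C7 bears two hydrogens, and C1, C5 and C8 bear one each. C5-C3 drops to a single bond and C8-C1 drops to a single bond, while C7-C5 rises to a double bond, C3-C8 rises to a double bond and S2-C1 rises to a double bond. The product is an open chain with a methylene end at C7 and a thiocarbonyl end at C1, where S2 is now bound to C1 alone.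

Both barriers are electronic energies in the gas phase, counted from the reactant at its lowest located minimum, on geometries from B3LYP-D3(BJ)/def2-SVP. Between B3LYP-D3(BJ)/def2-SVP and B3LYP-D3(BJ)/def2-TZVP this step's barrier moves by +0.8 kcal/mol: from 21.0 kcal/mol to 21.8 kcal/mol. Computed alike, 290 steps of its class show a median move of +0.3 kcal/mol; eight of ten moves range from +0.1 kcal/mol to +0.7 kcal/mol: this step lies over the upper end of that span. At +0.3 kcal/mol the class's median move adds little, so the allowance matters most; what carries over to a next step computed alike is the barrier at B3LYP-D3(BJ)/def2-SVP plus the class's median, with an allowance of 0.4 kcal/mol, as an estimate of the barrier at B3LYP-D3(BJ)/def2-TZVP: no fewer than eight of ten counted steps lay within the allowance. By themselves this step's two barriers differ by 0.8 kcal/mol; the sum with the median is 21.3 kcal/mol, 0.5 kcal/mol the distance left: outside the allowance. This step is one of the 290 steps counted. With the geometries unchanged, a better level, ωB97M-V/def2-TZVP, gives this step a barrier of 29.4 kcal/mol.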